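Question: how high is the barrier of the ring closure between `CC(=O)C#[N+][O-]` and `C=CCCC`, and what does that number depend on?

Read the structures as drawn. In `CC(=O)[C:1]#[N+:6][O-:2]` the atoms C1, N6 and O2 stand in a row, and C1 carries an acetyl group. In `CCC[CH:7]=[CH2:8]` the double bond C7-C8 has a propyl chain on C7, while C8 is an unsubstituted methylene end. C1-C7 forms and O2-C8 forms, so a ring closes, giving `CCC[C@H:7]1[CH2:8][O:2][N:6]=[C:1]1C(C)=O`. The reacting atoms form a ring of five atoms at the transition state. In the product the propyl-bearing C7 stands next to the acetyl-bearing C1.

The forecaster reasoned that the acetyl group would pull electron density out of the three-atom partner and make it somewhat more reactive. It reasoned that an alkene with only an alkyl chain would profit little from this. The propyl group on C7 was expected to add some resistance at the carbon that receives C1, so the two effects should partly cancel. For the reaction energy the forecaster argued that two pi bonds would be traded for two sigma bonds. It thought that the three-atom partner would start high in energy, so that a great deal of energy should be released.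

For the energies, the level is ωB97M-V/def2-TZVP//B3LYP-D3(BJ)/def2-SVP in the gas phase and the energies are given in electronic energy, unless something else is named; a barrier is counted from the separated molecules. For this saddle point the calculation gives a barrier of 10.6 kcal/mol in electronic energy above the separated molecules at ωB97M-V/def2-TZVP//B3LYP-D3(BJ)/def2-SVP in the gas phase. On the height of the climb, the blind forecast of 13.5 kcal/mol for the barrier in electronic energy above the separated molecules at ωB97M-V/def2-TZVP//B3LYP-D3(BJ)/def2-SVP in the gas phase came out 2.9 kcal/mol too high. The closed ring comes with a reaction energy of -54.3 kcal/mol in electronic energy between the separate, relaxed molecules of the two sides at ωB97M-V/def2-TZVP//B3LYP-D3(BJ)/def2-SVP in the gas phase. The blind forecast of -46.0 kcal/mol for the reaction energy in electronic energy between the separate, relaxed molecules of the two sides at ωB97M-V/def2-TZVP//B3LYP-D3(BJ)/def2-SVP in the gas phase came out 8.3 kcal/mol too high.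

Now the starting point of the count. The two partners can form a complex, and from that zero the computed value is a barrier of 15.4 kcal/mol in electronic energy above the complex of the two partners at ωB97M-V/def2-TZVP//B3LYP-D3(BJ)/def2-SVP in the gas phase. At the level of the geometry, counted from the complex of the two partners the barrier in electronic energy at B3LYP-D3(BJ)/def2-SVP in the gas phase is 6.6 kcal/mol higher than counted from the separated molecules. The depth of the complex is no sharp number here: in a double-zeta basis close partners borrow each other's basis functions, and that lowers both the complex and the transition state by a few kcal/mol against the separated molecules.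

What remains is the level of theory on fixed geometries: keeping the structures of the saddle point and of the minima on both sides as B3LYP-D3(BJ)/def2-SVP gave them, the barrier in electronic energy above the separated molecules in the gas phase is 6.0 kcal/mol at B3LYP-D3(BJ)/def2-SVP, 4.2 kcal/mol at B3LYP-D3(BJ)/6-31G(d), 8.2 kcal/mol at B3LYP-D3(BJ)/def2-TZVP, 12.3 kcal/mol at ωB97X-D/def2-TZVP and 10.6 kcal/mol at ωB97M-V/def2-TZVP. Against the geometry's own level, going from B3LYP-D3(BJ)/def2-SVP to B3LYP-D3(BJ)/6-31G(d)//B3LYP-D3(BJ)/def2-SVP, in electronic energy in the gas phase, lowers the barrier, counted from the separated molecules, by 1.8 kcal/mol. With the triple-zeta basis and the same functional, going from B3LYP-D3(BJ)/def2-SVP to B3LYP-D3(BJ)/def2-TZVP//B3LYP-D3(BJ)/def2-SVP, in electronic energy in the gas phase, raises the barrier, counted from the separated molecules, by 2.3 kcal/mol. Changing the functional as well, going from B3LYP-D3(BJ)/def2-SVP to ωB97X-D/def2-TZVP//B3LYP-D3(BJ)/def2-SVP, in electronic energy in the gas phase, raises the barrier, counted from the separated molecules, by 6.3 kcal/mol.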